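Two bonds have to be made in `C[C:5](C)=[C:8]=O.FC[C:9]#[CH:7]>>C[C:5]1(C)[C:8](=O)[CH:7]=[C:9]1CF`: C5-C9 and C8-C7. A further pair stays joined and gives up bond order: C5-C8 and C7-C9. As drawn, from left to right, this step is a [2+2] cycloaddition of a ketene with an alkyne to a cyclobutenone.

The ketene is `C[C:5](C)=[C:8]=O`. C5 bears two methyl groups and is doubly bonded to C8, and C8 carries a double bond to oxygen and no other substituent. The alkyne is `FC[C:9]#[CH:7]`, with a triple bond between C7 and C9. It is a terminal alkyne: C7 bears hydrogen, and C9 bears a fluoromethyl group, a methylene carbon carrying one fluorine.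

The labels fix the pairing. C5-C9 forms between the carbon with the two methyl groups and the carbon with the fluoromethyl group, and C8-C7 forms between the carbon with the oxygen and the carbon with the hydrogen. C5-C8 drops to a single bond, and C7-C9 drops to a double bond. The fluorine is attached to the methylene carbon, outside the four bonds that change, and the methyl groups at C5 stay attached as drawn.

The product is `C[C:5]1(C)[C:8](=O)[CH:7]=[C:9]1CF`. It holds a four-membered ring, and all four ring atoms are carbon. In that ring C5 is a quaternary carbon, C8 a ketone carbon, and C7 and C9 the two ends of the ring double bond, C7 with its hydrogen and C9 with the fluoromethyl group.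

The geometries come from B3LYP-D3(BJ)/def2-SVP; the barriers, electronic energies in the gas phase, count from the separated molecules. This step's barrier reads 20.2 kcal/mol at B3LYP-D3(BJ)/def2-SVP and 23.4 kcal/mol at B3LYP-D3(BJ)/def2-TZVP, a move by +3.2 kcal/mol. In its class, 70 steps computed alike, the same change comes to +2.9 kcal/mol in the median and to between +2.0 kcal/mol and +3.8 kcal/mol in eight of ten: this step lies inside that span. For a next step of this class computed alike: add the class's median to the barrier at B3LYP-D3(BJ)/def2-SVP and allow for 0.9 kcal/mol: in eight of ten or more of these steps the sum lay that near the barrier at B3LYP-D3(BJ)/def2-TZVP. For this step the sum is 23.1 kcal/mol and the barrier at B3LYP-D3(BJ)/def2-TZVP 23.4 kcal/mol: 0.3 kcal/mol apart, within the allowance; taken as it is, the barrier at B3LYP-D3(BJ)/def2-SVP misses that at B3LYP-D3(BJ)/def2-TZVP by 3.2 kcal/mol; this step is one of the 70 steps counted.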